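Which groups sit on the reacting atoms of `CC(C)/[CH:2]=[S+:3]/[O-:5].C[C:6]#[C:8]C1OCCO1>>CC(C)[C@@H:2]1[S:3][O:5][C:8](C2OCCO2)=[C:6]1C`? C2 carries an isopropyl group and one hydrogen, and it is doubly bonded to S3, which also bears O5. On the other partner, C6 carries a methyl group and C8 carries a dioxolane ring, attached through the ring carbon between its two oxygens. As drawn, from left to right, this step is a 1,3-dipolar cycloaddition of a sulfine (a thiocarbonyl oxide) to an alkyne. C2-C6 and O5-C8 are the new bonds, and C2-S3 drops to a single bond. The product is a five-membered ring of C2, S3, O5, C8 and C6, with a double bond between C6 and C8.

What might one expect from these structures alone? The forecaster reasoned that neither partner was strongly activated. It reasoned that the alkyne had no conjugating acceptor. It expected the isopropyl group on C2 to hinder the close approach of C2 to C6. It thought the sulfur-oxygen unit would be reluctant to give up its charge separation. All this was expected to push the barrier up. The forecaster argued that turning the triple bond into a normal alkene would release much energy. It expected the weak sulfur-oxygen single bond, the ring and the lost delocalization of the dipole to take some of that back. The forecaster concluded that the step would still be clearly downhill.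

Before any number can be weighed, its terms need stating: unless something else is named, an energy here is an electronic energy at ωB97M-V/def2-TZVP on geometries from B3LYP-D3(BJ)/def2-SVP in the gas phase, and a barrier is counted from the separated molecules. How high is the saddle point, then? The calculation gives a 22.2 kcal/mol barrier in electronic energy above the separated molecules at ωB97M-V/def2-TZVP//B3LYP-D3(BJ)/def2-SVP in the gas phase. The blind forecast of 27.0 kcal/mol for the barrier in electronic energy above the separated molecules at ωB97M-V/def2-TZVP//B3LYP-D3(BJ)/def2-SVP in the gas phase was 4.8 kcal/mol too high.

Can the count start elsewhere? The two partners also form a complex, and counting from it yields a 25.9 kcal/mol barrier in electronic energy above the complex of the two partners at ωB97M-V/def2-TZVP//B3LYP-D3(BJ)/def2-SVP in the gas phase. How far apart do the two zeros lie? Counted from the complex of the two partners the barrier in electronic energy at B3LYP-D3(BJ)/def2-SVP in the gas phase is 6.6 kcal/mol higher than counted from the separated molecules. One caution: in a basis of this size each partner borrows the other's basis functions once the two are close, which lowers the complex and the transition state by a few kcal/mol against the separated molecules (basis-set superposition).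

What happens to the barrier when the geometries stay and the method changes? The barrier in electronic energy above the separated molecules in the gas phase, always with the saddle point and the minima on both sides as optimised at B3LYP-D3(BJ)/def2-SVP, comes to 11.7 kcal/mol at B3LYP-D3(BJ)/def2-SVP, 11.8 kcal/mol at B3LYP-D3(BJ)/6-31G(d), 17.4 kcal/mol at M06-2X/6-311+G(d,p), 25.2 kcal/mol at ωB97X-D/def2-TZVP and 22.2 kcal/mol at ωB97M-V/def2-TZVP. Take the changes one at a time. Going from B3LYP-D3(BJ)/def2-SVP to B3LYP-D3(BJ)/6-31G(d)//B3LYP-D3(BJ)/def2-SVP, in electronic energy in the gas phase, moves the barrier, counted from the separated molecules, by 0.1 kcal/mol, which counts as about the same. A change of functional comes next: going from B3LYP-D3(BJ)/def2-SVP to M06-2X/6-311+G(d,p)//B3LYP-D3(BJ)/def2-SVP, in electronic energy in the gas phase, raises the barrier, counted from the separated molecules, by 5.7 kcal/mol. Another functional brings a further shift: going from B3LYP-D3(BJ)/def2-SVP to ωB97X-D/def2-TZVP//B3LYP-D3(BJ)/def2-SVP, in electronic energy in the gas phase, raises the barrier, counted from the separated molecules, by 13.5 kcal/mol.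

Does a surrounding medium move the saddle point as well? Going from the gas phase to a conductor-like polarizable continuum model of toluene at B3LYP-D3(BJ)/def2-SVP, in electronic energy, raises the barrier, counted from the separated molecules, by 1.2 kcal/mol, while going from the gas phase to the SMD (solvation model based on density) continuum model of toluene at B3LYP-D3(BJ)/def2-SVP, in electronic energy, raises the barrier, counted from the separated molecules, by 2.2 kcal/mol. Acetonitrile remains to be asked about: going from the gas phase to a conductor-like polarizable continuum model of acetonitrile at B3LYP-D3(BJ)/def2-SVP, in electronic energy, raises the barrier, counted from the separated molecules, by 2.1 kcal/mol, while going from the gas phase to the SMD (solvation model based on density) continuum model of acetonitrile at B3LYP-D3(BJ)/def2-SVP, in electronic energy, raises the barrier, counted from the separated molecules, by 2.6 kcal/mol.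

Where does the step lead? The double-zeta calculation reports a reaction energy in electronic energy between the minima at the two ends of the path at B3LYP-D3(BJ)/def2-SVP in the gas phase that comes to -58.7 kcal/mol. The path closes with a reaction energy in electronic energy between the minima at the two ends of the path at ωB97M-V/def2-TZVP//B3LYP-D3(BJ)/def2-SVP in the gas phase that comes to -48.8 kcal/mol. The relaxed molecules show a reaction energy in electronic energy between the separate, relaxed molecules of the two sides at ωB97M-V/def2-TZVP//B3LYP-D3(BJ)/def2-SVP in the gas phase that comes to -53.3 kcal/mol. The blind forecast of -34.0 kcal/mol for the reaction energy in electronic energy between the separate, relaxed molecules of the two sides at ωB97M-V/def2-TZVP//B3LYP-D3(BJ)/def2-SVP in the gas phase was 19.3 kcal/mol too high.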